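`C[N+:1](=[CH2:7])[N-:5]C(=O)C(F)(F)F.c1ccc([C:9]#[CH:4])nc1>>C[N:1]1[CH2:7][CH:4]=[C:9](c2ccccn2)[N:5]1C(=O)C(F)(F)F`

`C[N+:1](=[CH2:7])[N-:5]C(=O)C(F)(F)F.Fc1ccc([C:9]#[CH:4])cc1>>C[N:1]1[CH2:7][CH:4]=[C:9](c2ccc(F)cc2)[N:5]1C(=O)C(F)(F)F`

Taken from left to right as drawn, each of the two reactions is a 1,3-dipolar cycloaddition of an azomethine imine to an alkyne.

What stays the same in both reactions is the azomethine imine on the left-hand side. Its N1 carries a methyl group and a formal positive charge and is double-bonded to the methylene carbon C7. N1 is also joined to N5, which carries a formal negative charge and a trifluoroacetyl group. Beside it stands a terminal alkyne, with a hydrogen on C4 and the varied group on C9.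

The right-hand side of each reaction is one neutral molecule built on a five-membered ring. Going round that ring, the atoms are N1, C7, C4, C9 and N5. Two bonds are new: C7-C4 forms, and N5-C9 forms. C7-N1 drops to a single bond, and C4-C9 drops from a triple to a double bond. Both formal charges are gone.

The one group that changes is the group on C9. The 2-pyridyl member has a pyridine ring there, attached through the ring carbon next to the ring nitrogen. The 4-fluorophenyl member has a benzene ring there, with fluorine para to the bond to C9. On the left-hand side this group sits on an alkyne carbon, and on the right-hand side on a ring carbon. C9 is one of the atoms whose bonds change, so on both sides the group sits directly on such an atom.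

Either member's reaction energy is a difference between the separate, relaxed molecules of the two sides: right-hand side less left-hand side; the four reaction energies are electronic energies, computed at B3LYP-D3(BJ)/def2-SVP; which member has the lower, that is the more negative, reaction energy is said only for differences above 1.0 kcal/mol; the same structures, those optimised in the gas phase, are used in both media.

For the reaction energy in the gas phase the calculation returns -63.0 kcal/mol for the 2-pyridyl member and -59.7 kcal/mol for the 4-fluorophenyl member; the 2-pyridyl member's reaction energy is the lower of the two, by 3.3 kcal/mol.

The 2-pyridyl member has a reaction energy of -59.0 kcal/mol in a conductor-like polarizable continuum model of toluene, the 4-fluorophenyl member one of -56.5 kcal/mol, so that the 2-pyridyl member lies 2.5 kcal/mol lower.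

On paper, the 4-fluorophenyl member's reaction forwards and the 2-pyridyl member's backwards add up to an exchange, whose energy is the 4-fluorophenyl member's reaction energy less the 2-pyridyl member's.

The step from the gas phase to the conductor-like model of toluene changes the reaction energy of the 2-pyridyl member by +4.0 kcal/mol and that of the 4-fluorophenyl member by +3.2 kcal/mol; the difference between the two changes by 0.8 kcal/mol, from +3.3 kcal/mol to +2.5 kcal/mol.

For this class the count runs over 263 pairs, which draw on 257 reactions: signs aside, the median is 3.1 kcal/mol for a reaction energy's shift and 0.3 kcal/mol for a difference's change, and 0.7 kcal/mol bounds the change in eight pairs out of ten; ranking is possible in the gas phase for 197 pairs: in the conductor-like model of toluene the ranking comes out the same in 191, opposite in none, too close to call in 6; the pairs counted for the class include this pair.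

Given a further pair from this class, take the difference as it stands in the gas phase and use that value in the conductor-like model of toluene: eight pairs out of ten stay within 0.7 kcal/mol; the ranking is kept in 191 of 197 ranked pairs; for a single reaction energy the median shift is 3.1 kcal/mol: at least twice a difference's 0.3 kcal/mol; the 0.7 kcal/mol reflects how the differences scatter, not how accurate the continuum model is.

In this pair the difference changes by 0.8 kcal/mol, outside the rule's 0.7 kcal/mol; the 2-pyridyl member stays the lower member, in the gas phase and in the conductor-like model of toluene.

How often such an estimate holds was counted on some computed cases of the class; for further cases it may hold less often.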